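Two bonds have to be made in `C/[CH:2]=[CH:3]/[CH:6]=[CH:7]/Cl.Fc1ccccc1C[CH:1]=[O:5]>>C[C@H:2]1[CH:3]=[CH:6][C@@H:7](Cl)[O:5][C@H:1]1Cc1ccccc1F`: C2-C1 and C7-O5. No bond has to break outright, yet three drawn double bonds change: C1-O5 drops to a single bond, C2-C3 drops to a single bond, and C6-C7 drops to a single bond, while C3-C6 rises to a double bond. The step drawn here, read from left to right, is a hetero-Diels-Alder reaction of a diene with a heterodienophile.

Let us read the pieces on the board. C2 carries the methyl group, C7 carries the chlorine, and C1 carries the methylene that leads to the fluorinated benzene ring. C2 ends up bonded to C1 and C7 to O5, so a ring of six atoms closes in the product `C[C@H]1C=C[C@@H](Cl)O[C@H]1Cc1ccccc1F`.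

We locate the saddle point and the minima on both sides at B3LYP-D3(BJ)/def2-SVP. At the saddle point the reacting atoms form a ring of six atoms, and its shape is endo. Every other level we consult is a single point on those same structures. So how high is the barrier, and how far does that number differ from one level to the next?

Unless something else is named, barriers are counted from the separated molecules and given in electronic energy, in the gas phase, at B3LYP-D3(BJ)/def2-SVP. Our starting entry on the board is a 19.6 kcal/mol barrier above the separated molecules, in electronic energy at B3LYP-D3(BJ)/def2-SVP in the gas phase. Change only the basis set, and the calculation has a 23.6 kcal/mol barrier above the separated molecules, in electronic energy at B3LYP-D3(BJ)/def2-TZVP//B3LYP-D3(BJ)/def2-SVP in the gas phase. Now we hold the basis set of the geometry's level and swap the functional, which brings a 17.4 kcal/mol barrier above the separated molecules, in electronic energy at PBE0-D3(BJ)/def2-SVP//B3LYP-D3(BJ)/def2-SVP in the gas phase. Three further levels remain, each with a functional of its own. The first of them brings a 25.1 kcal/mol barrier above the separated molecules, in electronic energy at M06-2X/def2-TZVP//B3LYP-D3(BJ)/def2-SVP in the gas phase. The second brings a 24.7 kcal/mol barrier above the separated molecules, in electronic energy at ωB97M-V/def2-TZVP//B3LYP-D3(BJ)/def2-SVP in the gas phase. The third brings a 24.3 kcal/mol barrier above the separated molecules, in electronic energy at ωB97X-D/6-311+G(d,p)//B3LYP-D3(BJ)/def2-SVP in the gas phase.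

Now we turn to the two ends of the step, the reactants and the product we drew, and write the levels down in the same order. We open with a reaction energy of -28.9 kcal/mol between the separate, relaxed molecules of the two sides, in electronic energy at B3LYP-D3(BJ)/def2-SVP in the gas phase. The next line on the board is a reaction energy of -20.7 kcal/mol between the separate, relaxed molecules of the two sides, in electronic energy at B3LYP-D3(BJ)/def2-TZVP//B3LYP-D3(BJ)/def2-SVP in the gas phase. Beneath it we write a reaction energy of -35.8 kcal/mol between the separate, relaxed molecules of the two sides, in electronic energy at PBE0-D3(BJ)/def2-SVP//B3LYP-D3(BJ)/def2-SVP in the gas phase. Then comes a reaction energy of -27.2 kcal/mol between the separate, relaxed molecules of the two sides, in electronic energy at M06-2X/def2-TZVP//B3LYP-D3(BJ)/def2-SVP in the gas phase. We add a reaction energy of -27.9 kcal/mol between the separate, relaxed molecules of the two sides, in electronic energy at ωB97M-V/def2-TZVP//B3LYP-D3(BJ)/def2-SVP in the gas phase. The column closes with a reaction energy of -28.3 kcal/mol between the separate, relaxed molecules of the two sides, in electronic energy at ωB97X-D/6-311+G(d,p)//B3LYP-D3(BJ)/def2-SVP in the gas phase.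

Back to the saddle point, where we set each barrier against the one from the geometry's own level, keeping our order. We take the change of basis set alone: from B3LYP-D3(BJ)/def2-SVP to B3LYP-D3(BJ)/def2-TZVP//B3LYP-D3(BJ)/def2-SVP the barrier, counted from the separated molecules, rises by 4.0 kcal/mol; both barriers are in electronic energy in the gas phase. With the functional swapped on the same basis set, from B3LYP-D3(BJ)/def2-SVP to PBE0-D3(BJ)/def2-SVP//B3LYP-D3(BJ)/def2-SVP the barrier, counted from the separated molecules, falls by 2.2 kcal/mol; both barriers are in electronic energy in the gas phase. For the three remaining levels, we begin with this: from B3LYP-D3(BJ)/def2-SVP to M06-2X/def2-TZVP//B3LYP-D3(BJ)/def2-SVP the barrier, counted from the separated molecules, rises by 5.5 kcal/mol; both barriers are in electronic energy in the gas phase. Then, from B3LYP-D3(BJ)/def2-SVP to ωB97M-V/def2-TZVP//B3LYP-D3(BJ)/def2-SVP the barrier, counted from the separated molecules, rises by 5.1 kcal/mol; both barriers are in electronic energy in the gas phase. Finally, from B3LYP-D3(BJ)/def2-SVP to ωB97X-D/6-311+G(d,p)//B3LYP-D3(BJ)/def2-SVP the barrier, counted from the separated molecules, rises by 4.7 kcal/mol; both barriers are in electronic energy in the gas phase.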